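The bonds to be made and broken are called here by the atom labels of the drawn step: `COC(=O)[c:5]1[n:1][n:4][cH:6][n:8][n:2]1.CC[C:3]#[C:10]C>>CC[C:3]1=[C:10](C)[C@@:5]2(C(=O)OC)[N:1]=[N:4][C@@H:6]1[N:8]=[N:2]2`. The step drawn here, read from left to right, is a Diels-Alder reaction of an azine with an alkyne. Two bonds form, C5-C10 and C6-C3, and no bond breaks. The azine `COC(=O)[c:5]1[n:1][n:4][cH:6][n:8][n:2]1` is a six-membered ring of four nitrogen atoms and two carbon atoms, in the ring order C5, N1, N4, C6, N8, N2. C5 and C6 stand opposite each other in this ring, with two nitrogen atoms on each path between them. C5 carries a methyl ester group and C6 a hydrogen atom. The alkyne `C[C:10]#[C:3]CC` is an open chain with its triple bond between C3 and C10; C3 carries an ethyl group and C10 a methyl group. The new bonds join the ester-bearing C5 to the methyl-bearing C10, and the hydrogen-bearing C6 to the ethyl-bearing C3. In the ring of the azine, C5-N1, C5-N2, N4-C6 and N8-C6 each drop to a single bond, while N1-N4 and N2-N8 each rise to a double bond. C10-C3 goes from a triple bond to a double bond. The product `CC[C:3]1=[C:10](C)[C@:5]2(C(=O)OC)[N:2]=[N:8][C@H:6]1[N:4]=[N:1]2` is bicyclic: C5 and C6 are its bridgeheads, linked by three bridges of two atoms each, N1-N4, N2-N8 and C10-C3. C5 now bears the ester group, N1, N2 and C10; C6 bears its hydrogen atom, N4, N8 and C3. Both barriers count from the separated molecules, at B3LYP-D3(BJ)/def2-SVP, with geometries and harmonic frequencies of that level, as ideal gases at 298.15 K and 1 atm each; in this class two molecules meet at the saddle point. A free energy of activation holds more than the electronic barrier: the changes in zero-point energy and thermal enthalpy, and the entropy change times minus the temperature. The electronic barrier of this step, 9.4 kcal/mol, becomes 26.1 kcal/mol in free energy: the correction amounts to +16.7 kcal/mol. The entropy term alone comes to +16.2 kcal/mol: at the saddle point two molecules move as one unit, and free motion has turned into vibration. In the 182 steps counted for this class the median correction is +14.5 kcal/mol, four in five from +12.5 kcal/mol to +16.4 kcal/mol; this step's correction lies over that range. The rule to carry over: electronic barrier plus 14.5 kcal/mol gives the barrier in free energy, within 2.0 kcal/mol for at least four in five counted steps. 9.4 kcal/mol plus 14.5 kcal/mol makes 23.9 kcal/mol; computed: 26.1 kcal/mol; the gap, 2.2 kcal/mol, lies outside the margin.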